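`CN(C)[C:6]([O:1][CH2:2][C:4](c1ccccn1)=[CH2:7])=[S:5]`

Start with the ring of six reacting atoms, O1, C2, C4, C7, S5 and C6, and keep it in view as you read the reaction as drawn: `CN(C)[C:6]([O:1][CH2:2][C:4](c1ccccn1)=[CH2:7])=[S:5]>>CN(C)[C:6](=[O:1])[S:5][CH2:7][C:4](c1ccccn1)=[CH2:2]`. The step drawn here, read from left to right, is a [3,3] rearrangement of an O-allylic thiono compound to the S-allylic thiolo compound, drawn as one step.

What do you have on the left? One molecule, `[CH2:7]=[C:4]([CH2:2][O:1][C:6](=[S:5])N(C)C)c1ccccn1`, with a thiocarbonyl group at C6, and its allylic unit is tied to that carbon through the oxygen O1, with C7 as the terminal methylene. And on the right? Again one molecule, `[CH2:2]=[C:4]([CH2:7][S:5][C:6](=[O:1])N(C)C)c1ccccn1`, built from the same atoms: a carbonyl group at C6, with the allylic unit tied to that carbon through the sulfur S5 and C2 as the terminal methylene.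

Which bond is new on the product side? S5-C7 forms, joining the sulfur to the carbon that was the terminal methylene. Which bond is gone? O1-C2 breaks, parting the oxygen from its methylene carbon. What do the remaining ring bonds do as drawn? C6-O1 rises to a double bond and S5-C6 drops to a single bond, while C2-C4 rises to a double bond and C4-C7 drops to a single bond.

What sits at the reacting atoms? C6 bears a dimethylamino group through its nitrogen. C4 bears a pyridine ring, joined through the ring carbon next to the ring nitrogen.

In this class one molecule becomes another; a reaction energy here is the product side's energy less the reactant side's, taken between the reactant and the product, each at its lowest located minimum; everything here is at B3LYP-D3(BJ)/def2-SVP in the gas phase, the geometries and harmonic frequencies too; 298.15 K, every species an ideal gas at 1 atm. The electronic reaction energy of this step, -11.0 kcal/mol, becomes -11.3 kcal/mol in free energy: the correction amounts to -0.3 kcal/mol. This correction is made of -0.8 kcal/mol in zero-point energy and thermal enthalpy and +0.5 kcal/mol in the entropy term. For the 14,077 computed steps of whatever class in which one molecule becomes another, the largest with 26 non-hydrogen atoms, the correction has a median of 0.0 kcal/mol, and four in five lie between -1.7 kcal/mol and +2.8 kcal/mol; without a class to go by, the estimate is the electronic reaction energy itself, give or take 2.8 kcal/mol. For the 344 steps counted in this class alone the correction has a median of -1.0 kcal/mol and spans -1.8 kcal/mol to -0.2 kcal/mol in four cases of five; this step lies inside that range. To estimate the reaction energy in free energy of a further step of this class, take 1.0 kcal/mol off its electronic reaction energy and allow 0.8 kcal/mol, as far as that range reaches from the median; the two margins come from how far the corrections scatter; the error of the level itself is in neither. Worked on this step, the rule by the count of molecules keeps -11.0 kcal/mol; computed: -11.3 kcal/mol; 0.3 kcal/mol apart, inside the count's margin of 2.8 kcal/mol. Worked with the class's median, -11.0 kcal/mol less 1.0 kcal/mol comes to -12.0 kcal/mol, 0.7 kcal/mol from the computed -11.3 kcal/mol, inside the class's margin of 0.8 kcal/mol; the nearer estimate is the coarser one.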